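The ring in which the bonds change has five atoms, and the drawn step names them: `COC(=O)[C:3](C#N)=[N+:8]=[N-:1].C[C:2](C)=[S:5]>>COC(=O)[C@@:3]1(C#N)[N:8]=[N:1][C:2](C)(C)[S:5]1`. The step drawn here, read from left to right, is a 1,3-dipolar cycloaddition of a diazo compound to a thiocarbonyl group. Partner A is `COC(=O)[C:3](C#N)=[N+:8]=[N-:1]`, which bears N1, C3 and N8, and partner B is `C[C:2](C)=[S:5]`, which bears C2 and S5.

What can be read from the drawing, before any number is trusted? C3 carries the ester group and the cyano group, and C2 carries two methyl groups. Going round the ring from C3, one meets N8, N1, C2 and S5. Two bonds form, C3-S5 and N1-C2, and they close the ring. C3-N8 drops to a single bond, and S5-C2 also drops to a single bond. That leaves the open questions. Do the two new bonds grow in one stage or in two? How far has each come at the saddle point? Which partner gives electrons to which?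

Start with the geometry. The optimised structure has C3-S5 at 2.45 Å and N1-C2 at 2.08 Å at the transition state. Is it a saddle point at all? It has a single imaginary frequency of 368i cm-1. How is the stretching shared in that motion? C3-S5 makes up 37% of the stretching of the two forming bonds in the imaginary mode, and N1-C2 makes up 63% of the stretching of the two forming bonds in the imaginary mode.

A length is one measure of progress, and a sceptic wants a second. For that second measure, charges are IAO charges and bond orders are Wiberg bond orders in the IAO basis, at B3LYP-D3(BJ)/def2-SVP. Which of the new bonds has come further? C3-S5 has covered 34% of the way to its product bond order at the transition state, and N1-C2 has covered 39% of the way to its product bond order. N1-C2 and C3-S5 are about equally far along at the transition state. What of the two bonds drawn double that end up single? The structure has C3-N8 with a bond order of 1.20 at the transition state and S5-C2 with a bond order of 1.44. On average the two forming bonds stand at 37% of their change in bond order, and the saddle point is early. Along the path the bonds change in one stage.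

Energies come next. The setting, unless another is named: free energy (low modes after Grimme, 1 atm), ωB97M-V/def2-TZVP//B3LYP-D3(BJ)/def2-SVP, the gas phase, with a barrier measured from the complex of the two partners.

Now the electrons, where two orbital pairings are open. The gap from the HOMO of partner B to the LUMO of partner A at B3LYP-D3(BJ)/def2-SVP, 2.9 eV, is smaller than the gap from the HOMO of partner A to the LUMO of partner B at B3LYP-D3(BJ)/def2-SVP, 5.6 eV. And the charge itself, at the saddle point? Partner A has given up 0.03 e of charge at the transition state, and partner B has taken up 0.03 e of charge at the transition state.

What does it cost to bend each partner into shape? The 21.3 kcal/mol of electronic energy to distort partner A, the 7.5 kcal/mol of electronic energy to distort partner B and the electronic interaction energy of -20.3 kcal/mol between them add up to the barrier of 8.5 kcal/mol in electronic energy above the separated molecules at B3LYP-D3(BJ)/def2-SVP in the gas phase.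

How high is the climb from the complex? The calculation gives a barrier that comes to 22.0 kcal/mol in free energy (low modes after Grimme, 1 atm) above the complex of the two partners at ωB97M-V/def2-TZVP//B3LYP-D3(BJ)/def2-SVP in the gas phase. And where does the step end? The path arrives at a -12.5 kcal/mol reaction energy in free energy (low modes after Grimme, 1 atm) between the minima at the two ends of the path at ωB97M-V/def2-TZVP//B3LYP-D3(BJ)/def2-SVP in the gas phase.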